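The azide `C=CC[N:1]=[N+:8]=[N-:6]` has an allyl group on N1, the substituted nitrogen, then N8 in the middle, then N6, the terminal nitrogen, with nothing on it. The alkene `C[C:2](C)=[CH:7]CC#N` has two methyl groups on C2, while C7 carries one hydrogen and a cyanomethyl arm, with the cyano group one saturated carbon away from C7.

Each end of the azide has to meet one end of the double bond, and there are two ways to pair them. First pairing, the methyl-bearing carbon at terminal nitrogen: `C=CC[N:1]=[N+:8]=[N-:6].C[C:2](C)=[CH:7]CC#N>>C=CC[N:1]1[N:8]=[N:6][C:2](C)(C)[C@H:7]1CC#N`. Here N1-C7 and N6-C2 form. Second pairing, the methyl-bearing carbon at substituted nitrogen: `C=CC[N:1]=[N+:8]=[N-:6].C[C:2](C)=[CH:7]CC#N>>C=CC[N:1]1[N:8]=[N:6][C@@H:7](CC#N)[C:2]1(C)C`. Here N1-C2 and N6-C7 form. Either way two bonds form, C2-C7 drops to a single bond, N1-N8 drops to a single bond, and the product has a ring of five atoms holding N1, N8, N6, C2 and C7.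

The forecaster reasoned that N1 would be the nucleophilic end of the azide and that N6 would be the electrophilic end. It thought that the cyano group would withdraw only modestly across the saturated carbon. The forecaster expected that C7 would reach toward N6 while positive character would build on C2. It reasoned that the two methyl groups should bear that charge best, and that C2 would then close onto N1. The forecaster judged that the two methyl groups next to the allyl-bearing N1 would carry a penalty. It thought that the allyl group could rotate away, and that the penalty would be smaller than the electronic gain. The forecaster expected that the path with C2 on N1 would have the lower barrier. The forecaster guessed a size for the gap between the two barriers.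

Unless the sentence names something else, read every energy as electronic energy at ωB97M-V/def2-TZVP on geometries from B3LYP-D3(BJ)/def2-SVP in the gas phase and every barrier as measured from the separated molecules. On the barriers, the blind forecast that the methyl-bearing carbon at substituted nitrogen path would have the lower barrier holds: the barrier in electronic energy above the separated molecules at ωB97M-V/def2-TZVP//B3LYP-D3(BJ)/def2-SVP in the gas phase on the methyl-bearing carbon at substituted nitrogen path, 19.4 kcal/mol, is lower than that on the methyl-bearing carbon at terminal nitrogen path, 21.3 kcal/mol. The blind forecast of 1.5 kcal/mol for the gap by which the methyl-bearing carbon at substituted nitrogen path would lie below the other, both barriers taken in electronic energy above the separated molecules at ωB97M-V/def2-TZVP//B3LYP-D3(BJ)/def2-SVP in the gas phase, came out 0.4 kcal/mol too small, which counts as a hit.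

Now the two saddle points, where the reacting atoms form a ring of five atoms in each path. By bond order is meant the Wiberg bond order in the IAO basis, at B3LYP-D3(BJ)/def2-SVP. For the first pairing, the optimised structure has 2.15 Å for N1-C7 and 2.10 Å for N6-C2 at the transition state of the methyl-bearing carbon at terminal nitrogen path. N1-C7 has made 34% of its change in bond order, and N6-C2 has made 38% of its change in bond order. For the second pairing, the forming bonds stand at 2.17 Å for N1-C2 and 2.14 Å for N6-C7 at the transition state of the methyl-bearing carbon at substituted nitrogen path. N1-C2 has made 31% of its change in bond order, and N6-C7 has made 37% of its change in bond order. As for position along the path, the transition state is early in both paths.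

Setting the two barriers side by side, the methyl-bearing carbon at substituted nitrogen path is favoured over the methyl-bearing carbon at terminal nitrogen path, of the paths computed. In numbers, the barrier in electronic energy above the separated molecules at ωB97M-V/def2-TZVP//B3LYP-D3(BJ)/def2-SVP in the gas phase of the methyl-bearing carbon at terminal nitrogen path lies 1.9 kcal/mol above that of the methyl-bearing carbon at substituted nitrogen path.

Next, the two ring products: the reaction energy in electronic energy between the separate, relaxed molecules of the two sides at ωB97M-V/def2-TZVP//B3LYP-D3(BJ)/def2-SVP in the gas phase on the methyl-bearing carbon at terminal nitrogen path, -32.1 kcal/mol, is higher than that on the methyl-bearing carbon at substituted nitrogen path, -33.6 kcal/mol.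

Last, the two saddle points again, with energies at the geometry's own level: the barrier in electronic energy above the separated molecules at B3LYP-D3(BJ)/def2-SVP in the gas phase on the methyl-bearing carbon at substituted nitrogen path, 11.6 kcal/mol, is lower than that on the methyl-bearing carbon at terminal nitrogen path, 14.5 kcal/mol.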